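`CS(=O)(=O)[N:8]=[N+:6]=[N-:3].Brc1ccc(C[C:9]#[CH:7])cc1>>CS(=O)(=O)[n:8]1[n:6][n:3][cH:7][c:9]1Cc1ccc(Br)cc1`

`N#CC[N:8]=[N+:6]=[N-:3].Brc1ccc(C[C:9]#[CH:7])cc1>>N#CC[n:8]1[n:6][n:3][cH:7][c:9]1Cc1ccc(Br)cc1`

Read from left to right, both reactions drawn here are of one class: each is a 1,3-dipolar cycloaddition of an azide to an alkyne.

Same in both, the methylsulfonyl member and the cyanomethyl member: the alkyne partner, `[CH:7]#[C:9]Cc1ccc(Br)cc1`. It's a terminal alkyne. C7 carries the hydrogen, and C9 carries a methylene that links to a benzene ring, with bromine para to that methylene. Also the same: the azide chain, with N8 bonded to N6 and N6 bonded to N3. N8 is the nitrogen that carries the substituent, N6 is the middle one with the formal plus charge, and N3 is the bare terminal one with the formal minus charge.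

Two bonds form, the same two in both members: N8-C9 and N3-C7. Nothing is drawn as breaking.

The one thing changed is the group on N8. In the methylsulfonyl member, N8 is bonded to the sulfur of a methylsulfonyl group, `CS(=O)(=O)[N:8]=[N+:6]=[N-:3]`. In the cyanomethyl member, N8 is bonded to the methylene carbon of a cyanomethyl group, `N#CCN=[N+]=[N-]`, and that carbon carries the cyano group. Either way the group stands directly on an atom that gains a bond.

Each product, `CS(=O)(=O)[n:8]1[n:6][n:3][cH:7][c:9]1Cc1ccc(Br)cc1` and `N#CC[n:8]1[n:6][n:3][cH:7][c:9]1Cc1ccc(Br)cc1`, is a triazole: a five-membered ring of three nitrogens and two carbons. In both, the group on N8 and the bromobenzyl arm on C9 stand on neighbouring ring atoms, and C7 keeps its hydrogen.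

No structure is optimised anew for either level: the geometries are those of B3LYP-D3(BJ)/def2-SVP; no lower barrier is named where the two lie within 1.0 kcal/mol; all barriers here are electronic energies in the gas phase; both members' barriers are counted from the separated molecules.

The barriers at B3LYP-D3(BJ)/def2-SVP are 7.1 kcal/mol for the methylsulfonyl member and 9.0 kcal/mol for the cyanomethyl member; between the two lies a gap of 1.9 kcal/mol, the methylsulfonyl member being the lower.

At ωB97M-V/def2-TZVP the calculation gives 14.9 kcal/mol for the methylsulfonyl member and 15.8 kcal/mol for the cyanomethyl member: the two lie 0.9 kcal/mol apart, too close to call.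

The methylsulfonyl member's barrier moves by +7.8 kcal/mol from B3LYP-D3(BJ)/def2-SVP to ωB97M-V/def2-TZVP, the cyanomethyl member's by +6.8 kcal/mol: the gap (the cyanomethyl member's barrier less the methylsulfonyl member's) goes from +1.9 kcal/mol to +0.9 kcal/mol and so moves by 1.0 kcal/mol.

Over 697 counted pairs, made of 504 reactions of this class, the sizes of the moves have these medians: 6.0 kcal/mol for a barrier, 0.3 kcal/mol for a gap; for eight of ten gaps the move is 0.7 kcal/mol or less; of the 370 pairs whose gap is called at B3LYP-D3(BJ)/def2-SVP, the order at ωB97M-V/def2-TZVP is the same in 315, the reverse in 1 and too close to call in 54; this pair is one of those counted.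

With a further pair of the class in view, carry the gap over from B3LYP-D3(BJ)/def2-SVP to ωB97M-V/def2-TZVP unchanged and allow 0.7 kcal/mol, which covers eight cases of ten; a barrier by itself moves by 6.0 kcal/mol in the median, at least twice as far as a gap (0.3 kcal/mol); what is counted is what the change of level does to a pair's gap, not the error of either level.

Worked on this pair: a move of 1.0 kcal/mol, beyond the allowance of 0.7 kcal/mol; the order of the two is called at B3LYP-D3(BJ)/def2-SVP and too close to call at ωB97M-V/def2-TZVP.

How often such an estimate holds was counted on some computed cases of the class; for further cases it may hold less often.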